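What the forecaster could see were the structures, the bonds that change, the level and the medium; the numbers of the calculation were hidden from it. The step as drawn is `O=[c:1]1[o:8][n:3][c:5](-[c:6]2ccc(C3OCCO3)nc2)[o:7]1>>O=[C:1]=[O:8].c1c[c:6]([N:3]=[C:5]=[O:7])cnc1C1OCCO1`. As drawn, from left to right, this step is a loss of carbon dioxide from a dioxazolone to an isocyanate (the Lossen type). The reactant `O=[c:1]1[o:8][n:3][c:5](-[c:6]2ccc(C3OCCO3)nc2)[o:7]1` holds a five-membered ring made of C1, O8, N3, C5 and O7. C1 carries a carbonyl oxygen outside the ring, and C5 is joined through C6 to a pyridine ring, which also bears a second five-membered ring with two oxygens. In the drawing C6-N3 forms, while C6-C5, N3-O8 and C1-O7 break. C1 departs with O8 and its carbonyl oxygen as carbon dioxide, `O=[C:1]=[O:8]`. C5 stays bound to O7 and N3 in the isocyanate `[O:7]=[C:5]=[N:3][c:6]1ccc(C2OCCO2)nc1`, where the pyridine ring is now attached to N3 through C6. Both C5-O7 and O8-C1 rise to a double bond on the way.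

From these structures the forecaster reasoned that the weak N3-O8 bond should lead the motion. It reasoned that the loss of carbon dioxide would supply a strong pull, and it expected the aryl shift to trail the ring opening. The forecaster expected C1-O7 to be well stretched at the transition state. It expected C6-C5 to be only modestly loosened, and it pictured C6 leaning toward N3 while still mostly bonded to C5. The forecaster judged the pyridine ring to be a reluctant migrating group, and it reasoned that this would raise the barrier. The forecaster also reasoned that an uncatalysed thermal step would have to pay for breaking three bonds at once. The forecaster pictured some bonds far advanced with the migration still incipient, and it concluded that the transition state would be central overall.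

The energies come next. Throughout, the level is ωB97M-V/def2-TZVP//B3LYP-D3(BJ)/def2-SVP in the gas phase and the energies are given in free energy (low modes after Grimme, 1 M), unless something else is named; a barrier is counted from the minimum at the reactant end of the path. The calculation gives a barrier of 40.4 kcal/mol in free energy (low modes after Grimme, 1 M) above the minimum at the reactant end of the path at ωB97M-V/def2-TZVP//B3LYP-D3(BJ)/def2-SVP in the gas phase. The blind forecast of 33.0 kcal/mol for the barrier in free energy (low modes after Grimme, 1 M) above the minimum at the reactant end of the path at ωB97M-V/def2-TZVP//B3LYP-D3(BJ)/def2-SVP in the gas phase came out 7.4 kcal/mol too low. Over the whole step the computed balance is a reaction energy of -45.8 kcal/mol in free energy (low modes after Grimme, 1 M) between the minima at the two ends of the path at ωB97M-V/def2-TZVP//B3LYP-D3(BJ)/def2-SVP in the gas phase.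

The geometry of the saddle point is the next question. The path has a single stage, and the saddle point carries a single imaginary frequency of 404i cm-1. The bond that ties the pyridine ring to the old ring starts with a C6-C5 distance of 1.46 Å at the reactant end of the path, and the optimised saddle point has a C6-C5 distance of 1.53 Å at the transition state. The forecast of 1.80 Å for C6-C5 came out 0.27 Å too long. The ring bond from the carbonyl carbon opens from a C1-O7 distance of 1.38 Å at the reactant end of the path to a C1-O7 distance of 2.15 Å at the transition state. The forecast of 1.90 Å for C1-O7 came out 0.25 Å too short. The nitrogen-oxygen bond of the ring moves from an N3-O8 distance of 1.40 Å at the reactant end of the path to an N3-O8 distance of 1.92 Å at the transition state. The new bond to nitrogen stands at a C6-N3 distance of 2.15 Å, and it ends with a C6-N3 distance of 1.39 Å at the product end of the path.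

The motion across the saddle point is shared out among these four bonds: N3-O8 makes up 44% of the stretching of the four forming and breaking bonds in the imaginary mode, and C1-O7 makes up 36% of the stretching of the four forming and breaking bonds in the imaginary mode. C6-N3 makes up 20% of the stretching of the four forming and breaking bonds in the imaginary mode, and C6-C5 makes up 1% of the stretching of the four forming and breaking bonds in the imaginary mode.

How far has each bond come? Here by bond order is meant the Wiberg bond order in the IAO basis, by charge the IAO charge, at B3LYP-D3(BJ)/def2-SVP. The ring oxygen O7 goes from O7 with a charge of -0.30 e at the reactant end of the path to O7 with a charge of -0.47 e at the transition state. Its partner O8 goes from O8 with a charge of -0.21 e at the reactant end of the path to O8 with a charge of -0.30 e at the transition state. The two bonds bound for double-bond character show C5-O7 with a bond order of 1.51 and O8-C1 with a bond order of 1.67. Among the bonds being cut, the bond order of C1-O7 at the transition state, 0.19, is smaller than that of N3-O8, 0.36. C6-N3 has covered 14% of the way to its product bond order at the transition state, and C6-C5 has covered 20% of the way to its product bond order. N3-O8 has covered 65% of the way to its product bond order, and C1-O7 has covered 81% of the way to its product bond order. On average the four forming and breaking bonds stand at 45% of their change in bond order, and the computed structure has a synchronicity of 0.59 at the transition state. The blind forecast that the transition state would be central holds: the transition state is central.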